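Question: what happens, bond by bond, along the path of the reaction `Br[C:8]1=[CH:3]CCC1.C[C:10](=[O:6])[O:4][OH:5]>>Br[C@@:8]12CCC[C@@H:3]1[O:5]2.C[C:10]([OH:6])=[O:4]`, and how high is its barrier?

As drawn, from left to right, this step is an epoxidation of an alkene by a peracid (the Prilezhaev reaction).

The answer begins at the reactant end, with the two partners as drawn. The alkene `Br[C:8]1=[CH:3]CCC1` is a five-membered ring that carries one bromine. In it, C8 bears the bromine, C3 bears one hydrogen, and the two are joined by the double bond C8-C3. The peracid `C[C:10](=[O:6])[O:4][OH:5]` carries the chain C10, O4, O5, H5, and C10 also holds O6 by a double bond.

Comparing the two sides of the reaction, O5 leaves the peracid and ends up bonded to both C8 and C3: C8-O5 and C3-O5 form and O5-O4 breaks. H5 moves from O5 to O6: O5-H5 breaks and H5-O6 forms. In the carboxylic acid on the right, C10-O6 drops to a single bond and O4-C10 rises to a double bond. On the alkene side, C8-C3 drops to a single bond. Three bonds form and two break, and each of the five touches O5 or H5.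

Energies are given in electronic energy at B3LYP-D3(BJ)/def2-SVP in the gas phase and a barrier is counted from the complex of the two partners, unless something else is named. Bond orders are Wiberg bond orders in the IAO basis and charges are IAO charges.

The atoms to watch are O5, with its bonds to C8, C3 and O4, and H5, with its bonds to O5 and O6. In the calculation, once 4% of the stretch of the path in which the bonds change lies behind, the electronic energy at B3LYP-D3(BJ)/def2-SVP in the gas phase has come to 10.1 kcal/mol above the complex of the two partners; C8-O5 measures 2.57 Å (bond order 0.05), C3-O5 measures 2.26 Å (0.08), H5-O6 measures 1.72 Å (0.10), O5-H5 measures 0.99 Å (0.75), O5-O4 measures 1.54 Å (0.87).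

Where does the transition state lie on this stretch? The transition state comes at 32% of the stretch of the path in which the bonds change. How high does it stand? The calculation gives a barrier that comes to 18.4 kcal/mol above the complex of the two partners, in electronic energy at B3LYP-D3(BJ)/def2-SVP in the gas phase. Beside it stands a barrier that comes to 29.1 kcal/mol above the complex of the two partners, in electronic energy at ωB97M-V/def2-TZVP//B3LYP-D3(BJ)/def2-SVP in the gas phase.

How far have the forming and breaking bonds come at that point? The several forming and breaking bonds have made 27% of their change in bond order at the transition state, on average: by that measure (under 40% early, over 60% late) it is early; where it lies on the way, in per cent of the stretch, is another measure. Which of the two bonds to O5 that form has come further there, C3-O5 or C8-O5? C3-O5 is further along than C8-O5 at the transition state. Between the two bonds that break, O5-O4 and O5-H5, which has come further there? At the transition state, O5-O4 is further along than O5-H5.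

Do the bonds change together or one after the other? Along the path O5-H5 lags behind O5-O4, and along the path C8-O5 lags behind C3-O5. Within that sequence, along the path H5-O6 and O5-H5 change together. Along the path the bonds change in one stage.

The bonds to look at now are H5-O6 and O5-H5, with O5-O4 beside them. On the computed path, once 73% of the stretch of the path in which the bonds change lies behind, the electronic energy at B3LYP-D3(BJ)/def2-SVP in the gas phase has come to 0.1 kcal/mol below the complex of the two partners; C8-O5 measures 1.97 Å (bond order 0.48), C3-O5 measures 1.45 Å (0.88), H5-O6 measures 1.44 Å (0.31), O5-H5 measures 1.13 Å (0.54), O5-O4 measures 2.26 Å (0.08).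

At 73% of that stretch the path is not yet at its end: the energy there lies 56.5 kcal/mol above the minimum at the product end of the path. The step has a -56.6 kcal/mol reaction energy between the minima at the two ends of the path, in electronic energy at B3LYP-D3(BJ)/def2-SVP in the gas phase.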